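`C[C:6]#[N+:1][CH2-:5].N#CC[CH:2]=[CH2:3]`

One group is different, and I start there. It stands on C2 of the alkene. The cyanomethyl member has `[CH2:3]=[CH:2]CC#N`, and the methoxycarbonyloxy member has `[CH2:3]=[CH:2]OC(=O)OC`. In the cyanomethyl member a methylene carbon is attached to C2. In the methoxycarbonyloxy member an oxygen is attached there. The other partner is `[CH2-][N+]#CC` in both. I write the two reactions out: `C[C:6]#[N+:1][CH2-:5].N#CC[CH:2]=[CH2:3]>>C[C:6]1=[N:1][CH2:5][C@H:2](CC#N)[CH2:3]1` and `C[C:6]#[N+:1][CH2-:5].COC(=O)O[CH:2]=[CH2:3]>>COC(=O)O[C@H:2]1[CH2:5][N:1]=[C:6](C)[CH2:3]1`.

Now I read the labels. C5 bonds to C2, and C6 bonds to C3. Two bonds form, C3-C2 drops to a single bond, and C6-N1 drops from a triple to a double bond. Each product is a five-membered ring. C2 gains a bond, and that puts the varied group directly on a reacting atom.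

Two things are open. What does this group do to the barrier? What does it do to the two new bonds?

I take the barrier now. I fix the convention: Unless something else is named, barriers are counted from the separated molecules and given in electronic energy, in the gas phase, at ωB97M-V/def2-TZVP//B3LYP-D3(BJ)/def2-SVP. In the calculation, from the cyanomethyl member to the methoxycarbonyloxy member the barrier in electronic energy above the separated molecules at ωB97M-V/def2-TZVP//B3LYP-D3(BJ)/def2-SVP in the gas phase goes up by 2.2 kcal/mol, from 3.8 kcal/mol to 6.0 kcal/mol.

I turn to the transition states and need one more convention. By bond order is meant the Wiberg bond order in the IAO basis, at B3LYP-D3(BJ)/def2-SVP.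

The group stands on C2. The bond to ask about next is C5-C2, the new bond at that atom. Then comes C6-C3, the new bond at the other alkene carbon. Does one of them outrun the other in the cyanomethyl member? At the transition state of the cyanomethyl member, C6-C3 and C5-C2 are about equally far along. I put the same question to the methoxycarbonyloxy member. There, C6-C3 and C5-C2 are about equally far along at the transition state of the methoxycarbonyloxy member.

Now I set the two members side by side, bond by bond. The two members are about the same in the mean share of their change in bond order that the two forming bonds have made, the share of its change in bond order that C6-C3 has made, the share of its change in bond order that C5-C2 has made and the synchronicity, all at the transition state.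

Where on the path do these saddle points stand? The transition state is early in both members.

I move on to the end of the step. Both products carry their group on the ring carbon C2. How do the two reaction energies compare? In the calculation, the reaction energy in electronic energy between the separate, relaxed molecules of the two sides at ωB97M-V/def2-TZVP//B3LYP-D3(BJ)/def2-SVP in the gas phase for the cyanomethyl member, -79.9 kcal/mol, and that for the methoxycarbonyloxy member, -80.5 kcal/mol, are about the same.

One more pair of barriers remains to look at, the pair that belongs to the method behind the geometries. Here, the barrier in electronic energy above the separated molecules at B3LYP-D3(BJ)/def2-SVP in the gas phase for the methoxycarbonyloxy member, 3.2 kcal/mol, is higher than that for the cyanomethyl member, 1.0 kcal/mol.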